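`[CH2:4]=[S+:6][O-:9].C[C:2](C)=[CH:5]C(=O)C(F)(F)F>>C[C:2]1(C)[O:9][S:6][CH2:4][C@H:5]1C(=O)C(F)(F)F`

`[CH2:4]=[S+:6][O-:9].C[C:2](C)=[CH:5]C=O>>C[C:2]1(C)[O:9][S:6][CH2:4][C@@H:5]1C=O`

Each of the two reactions drawn here, read from left to right, is a 1,3-dipolar cycloaddition of a sulfine (a thiocarbonyl oxide) to an alkene.

The single change between the two structures is the group on C5: the trifluoroacetyl member carries a trifluoroacetyl group there, the formyl member a formyl group. Each group is joined to C5 through its carbonyl carbon, which holds a trifluoromethyl group in the trifluoroacetyl member and a hydrogen in the formyl member. The sulfine is the same molecule in both: a methylene carbon, C4, double-bonded to S6, with O9 on S6, S6 drawn with a formal plus charge and O9 with a formal minus charge. The alkene partner has its double bond between C2, which bears two methyl groups, and C5, which bears one hydrogen and the changed group. In both members two bonds form: C4-C5 and O9-C2. C4-S6 drops to a single bond, and C5-C2 drops to a single bond too. No bond breaks outright. The changed group sits on C5, an atom that gains a bond. The products are five-membered rings running C2, O9, S6, C4, C5, neutral as drawn, with the two methyl groups on C2 and the trifluoroacetyl or formyl group on C5.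

No lower barrier is named where the two lie within 1.0 kcal/mol; no structure is optimised anew in the solvent model: the geometries are the gas-phase ones; the zero of both barriers is the separated molecules; the barriers are told in electronic energy, all of them at B3LYP-D3(BJ)/def2-SVP.

For the trifluoroacetyl member the barrier in the gas phase is 4.8 kcal/mol, for the formyl member it is 6.4 kcal/mol: the two lie 1.6 kcal/mol apart, and the trifluoroacetyl member has the lower barrier.

The barriers in a conductor-like polarizable continuum model of acetonitrile are 7.7 kcal/mol for the trifluoroacetyl member and 9.0 kcal/mol for the formyl member; the trifluoroacetyl member's is the lower by 1.3 kcal/mol.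

Between the gas phase and the conductor-like model of acetonitrile the two barriers move by +2.9 kcal/mol (the trifluoroacetyl member) and +2.6 kcal/mol (the formyl member); the gap, the formyl member's barrier less the trifluoroacetyl member's, goes from +1.6 kcal/mol to +1.3 kcal/mol: a move of 0.3 kcal/mol.

With 436 pairs of 356 reactions of this class counted, a single barrier moves by a median of 2.2 kcal/mol, the gap of a pair by a median of 0.7 kcal/mol, signs left aside; eight of ten gaps keep within 1.1 kcal/mol; 297 of the pairs have a gap that is called in the gas phase: in the conductor-like model of acetonitrile the order is kept in 252 of these, turned round in none and too close to call in 45; this pair is one of those counted.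

Turning to a further pair of the class, the estimate of the gap in the conductor-like model of acetonitrile is the gap in the gas phase, to within 1.1 kcal/mol in eight cases of ten; a single barrier is another matter: its median move, 2.2 kcal/mol, is at least twice the gap's, 0.7 kcal/mol; none of these numbers says how accurate the continuum model is.

For this pair the gap's move is 0.3 kcal/mol: within the 1.1 kcal/mol of eight in ten; the trifluoroacetyl member has the lower barrier in the gas phase and in the conductor-like model of acetonitrile alike: the order holds.

How often such an estimate holds was counted on some computed cases of the class; for further cases it may hold less often.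

Oxidised sulfur needs a larger basis than def2-SVP. With the geometries unchanged, a better level, ωB97M-V/def2-TZVP, gives gas-phase barriers of 15.5 kcal/mol for the trifluoroacetyl member and 16.4 kcal/mol for the formyl member.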